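`CC(C)(C)[CH:8]=[N+:4]=[N-:1].N#CC[C:5]#[CH:7]>>CC(C)(C)[C@@H:8]1[N:4]=[N:1][CH:7]=[C:5]1CC#N`

`[CH2:8]=[N+:4]=[N-:1].N#CC[C:5]#[CH:7]>>N#CC[C:5]1=[CH:7][N:1]=[N:4][CH2:8]1`

One class holds both reactions shown: taken from left to right as drawn, either one is a 1,3-dipolar cycloaddition of a diazo compound to an alkyne.

One group separates the two drawings: C8 bears a tert-butyl group in the tert-butyl member and a hydrogen in its place in the hydrogen member. On the left-hand side of each reaction stand two molecules: a diazo compound with the chain C8, N4, N1, in which N4 carries a formal positive charge and N1 a formal negative charge, and an alkyne whose terminal carbon is C7 and whose inner carbon C5 bears a cyanomethyl group. On the right-hand side stands one molecule, a five-membered ring of C8, N4, N1, C7 and C5, with neither formal charge present. In both reactions two bonds are new on the right-hand side, C8-C5 and N1-C7. No bond between these atoms is gone: C8-N4, double on the left-hand side, drops to a single bond, and C5-C7, triple on the left-hand side, is a double bond on the right-hand side. The changed group sits directly on C8, an atom whose bonds change, on both sides: at the end of the diazo chain on the left-hand side, and on the ring carbon between N4 and C5 on the right-hand side.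

Either member's reaction energy is a difference between the separate, relaxed molecules of the two sides: right-hand side less left-hand side; the same structures, those optimised in the gas phase, are used in both media; the four reaction energies are electronic energies, computed at B3LYP-D3(BJ)/def2-SVP; lower means further towards the negative; at 1.0 kcal/mol or less apart, two reaction energies are too close to call. The tert-butyl member's reaction energy in the gas phase amounts to -58.3 kcal/mol, the hydrogen member's to -55.9 kcal/mol, so that the tert-butyl member lies 2.4 kcal/mol lower. For the reaction energy in a conductor-like polarizable continuum model of toluene the calculation returns -58.7 kcal/mol for the tert-butyl member and -57.1 kcal/mol for the hydrogen member; the difference comes to 1.6 kcal/mol, and the lower value belongs to the tert-butyl member. The difference, the hydrogen member's reaction energy less the tert-butyl member's, is what a formal exchange would cost or give: the hydrogen member's reaction forwards together with the tert-butyl member's backwards. As the medium changes, the tert-butyl member's reaction energy shifts by -0.4 kcal/mol, the hydrogen member's by -1.2 kcal/mol; with its sign, the difference is +2.4 kcal/mol before and +1.6 kcal/mol after the change, 0.8 kcal/mol apart. For this class the count runs over 329 pairs, which draw on 315 reactions: signs aside, the median is 0.5 kcal/mol for a reaction energy's shift and 0.3 kcal/mol for a difference's change, and 0.8 kcal/mol bounds the change in eight pairs out of ten; a lower member can be named in the gas phase in 261 pairs: in the conductor-like model of toluene the same member is lower in 241, the other in none, and the call is too close in 20; that count includes this pair. Given a further pair from this class, no correction is applied: the difference in the gas phase is taken over in the conductor-like model of toluene, and eight times out of ten that misses by 0.8 kcal/mol or less; the lower member stays the lower in 241 of 261 pairs that can be ranked; the 0.3 kcal/mol of a difference compares with 0.5 kcal/mol for a reaction energy on its own: larger, though not double; the counts compare one setting with the other and give no verdict on the continuum model. The rule, applied to this pair, misses by 0.8 kcal/mol, within the 0.8 kcal/mol allowed; the tert-butyl member stays the lower member, in the gas phase and in the conductor-like model of toluene.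

How often such an estimate holds was counted on some computed cases of the class; for further cases it may hold less often.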